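The drawing to read is `C[C@@]1(c2ccc(F)cc2)C[C@@H:2]2[CH:3]=[CH:9][C@H:4]1[C:8](=O)[O:5]2>>O=[C:8]=[O:5].C[C@@]1(c2ccc(F)cc2)C[CH:2]=[CH:3][CH:9]=[CH:4]1`. C4 is a ring carbon with one hydrogen, and next to it stands an unlabelled quaternary carbon carrying a methyl group and a para-fluorophenyl group. C2 has one hydrogen as well, and a plain methylene carbon links it to that quaternary carbon. C8 is a carbonyl carbon, held to C4 on one side and to the ring oxygen O5 on the other, and O5 runs on to C2. Along the remaining path from C2 to C4 lie the alkene carbons C3 and C9, each with one hydrogen. The all-carbon ring, counted through the quaternary carbon and the methylene, has six atoms. In the reaction, C4-C8 breaks and C2-O5 breaks. O5-C8 rises to a double bond, and those two atoms depart as carbon dioxide. In the carbon ring, C4-C9 rises to a double bond, C3-C2 rises to a double bond, and C9-C3 drops to a single bond.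

30 reactions that we have computed ourselves make up a card (the numbers of one class's reactions, counted together) of this reaction's class: each is, as drawn, a retro-Diels-Alder loss of carbon dioxide from the bicyclic adduct of a 2-pyrone and an alkene; all of them start from the adduct of 2-pyrone or methyl 2-pyrone-5-carboxylate and a 1,1-disubstituted alkene. A barrier counts from the minimum at the reactant end of the path; all energies are electronic, at ωB97M-V/def2-TZVP//B3LYP-D3(BJ)/def2-SVP in the gas phase. The card's barriers: median 38.0 kcal/mol; eight in ten from 35.9 kcal/mol to 39.7 kcal/mol. With each member left out in turn, the median of the others misses its barrier by 1.2 kcal/mol on the mean and comes within two kcal/mol for 80% of them. The card's estimate for this reaction, made without it, comes to 38.1 kcal/mol. The calculation on this reaction itself puts the barrier at 37.9 kcal/mol. Held against the range that eight in ten of the card's barriers fill, this barrier lies inside it. The estimate came out 0.2 kcal/mol too high, a miss smaller than the card's mean error of 1.2 kcal/mol. At the saddle point, for C4-C8 eight of ten of the card's reactions have 1.77 Å to 1.84 Å, the card estimates 1.82 Å, and the calculation gives 1.77 Å; for C2-O5 eight of ten of the card's reactions have 2.11 Å to 2.23 Å, the card estimates 2.16 Å, and the calculation gives 2.21 Å.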